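In `O=[C:1]([CH:9]=[N+:7]=[N-:8])[CH2:5]CBr>>[N:8]#[N:7].O=[C:1]=[CH:9][CH2:5]CBr`, C5-C9 forms, while C5-C1 and C9-N7 break. The step drawn here, read from left to right, is a Wolff rearrangement. The reactant side is one molecule, the diazo ketone `[N-:8]=[N+:7]=[CH:9][C:1](=O)[CH2:5]CBr`. Its carbonyl carbon C1 is bonded to C9 and to C5, the methylene carbon of a bromoethyl chain. The diazo carbon C9 bears one hydrogen and is bonded to N7, which has a formal positive charge, and the terminal nitrogen N8 has a formal negative charge. The product side is two molecules: dinitrogen, `[N:8]#[N:7]`, made up of N7 and N8, and the ketene `O=[C:1]=[CH:9][CH2:5]CBr`. C1-C9 rises to a double bond, and C1 is double-bonded to both oxygen and C9 in the ketene. N7-N8 rises to a triple bond, and neither nitrogen has a formal charge on the product side.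

Both reaction energies are differences between the separate, relaxed molecules of the two sides, product side less reactant side; throughout this class one molecule becomes two; geometries, harmonic frequencies and energies are all computed at B3LYP-D3(BJ)/def2-SVP in the gas phase; each species counts as an ideal gas at 1 atm, 298.15 K. This step's reaction energy is -21.9 kcal/mol in electronic energy and -34.1 kcal/mol in free energy: a correction of -12.2 kcal/mol. By itself the entropy term is -10.4 kcal/mol: each of the two products has translation and rotation of its own, where the one reactant had a single share; the rest of the correction, -1.8 kcal/mol, is zero-point energy and thermal enthalpy. Over 8,144 computed steps of every class in which one molecule becomes two (up to 24 non-hydrogen atoms), -15.1 kcal/mol is the median correction, and from -17.1 kcal/mol to -13.3 kcal/mol lie four in five; so a step of no known class is estimated by its electronic reaction energy less 15.1 kcal/mol, with 2.0 kcal/mol as the margin. That margin comes from the steps counted, most of which lose a small molecule, and does not hold for every class: many steps that split a molecule take off about 18 kcal/mol. Narrowed to this class (110 counted steps) the median correction is -12.7 kcal/mol and four in five fall between -13.3 kcal/mol and -12.1 kcal/mol; this step's own correction lies inside that range. The class's rule gives a further step's reaction energy in free energy as its electronic reaction energy less 12.7 kcal/mol, give or take 0.6 kcal/mol, that range's farthest reach from its median; what the margin covers is the correction's spread, not the error of a reaction energy. Here the rule by the count of molecules yields -37.0 kcal/mol and the calculation -34.1 kcal/mol: a gap of 2.9 kcal/mol, outside that rule's margin of 2.0 kcal/mol. The class's rule yields -21.9 kcal/mol less 12.7 kcal/mol, that is -34.6 kcal/mol, and leaves 0.5 kcal/mol to the computed -34.1 kcal/mol: inside the class's margin of 0.6 kcal/mol; here the class's rule comes nearer. On the same geometries the more reliable ωB97M-V/def2-TZVP gives this step an electronic reaction energy of -32.8 kcal/mol.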